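In `C[C:6]#[CH:9].Fc1c(F)c(F)c([S:3][OH:7])c(F)c1F>>C[C:6](=[CH2:9])[S@:3](c1c(F)c(F)c(F)c(F)c1F)=[O:7]`, a methyl group sits on C6 of the triple bond, and C9, the other end of that bond, carries one hydrogen. This molecule is propyne, a terminal alkyne. The other molecule is a sulfenic acid: S3 is bonded to O7 and to a carbon of a pentafluorophenyl ring, and O7 bears H7. Of the six ring carbons, one bears S3 and the other five each bear a fluorine, and the two ring carbons flanking the sulfur-bearing carbon are among those five. In this single step the O7-H7 bond breaks and H7 moves to C9, where the C9-H7 bond forms, while S3 attaches to the alkyne at C6, where the C6-S3 bond forms. C9-C6 drops from a triple to a double bond. In the product, C9 is a methylene end bearing the former H7, and S3 is a stereocentre with C6 as a new neighbour and a double bond to O7.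

We have computed 37 reactions of this reaction's class ourselves and counted them into a card (a summary in numbers, counted over reactions of one class); as drawn, each of them is a syn addition of a sulfenic acid to an alkyne over five centres, giving the vinyl sulfoxide; they all pair ethyne with a sulfenic acid, or a terminal alkyne with methanesulfenic acid or another sulfenic acid; each holds 10 to 16 non-hydrogen atoms in all. The card's reactions differ from one another in the group on the triple bond and the group on the sulfur of a sulfenic acid. The setting: electronic energy, ωB97M-V/def2-TZVP//B3LYP-D3(BJ)/def2-SVP, the gas phase; a barrier is measured from the separated molecules. The card's barriers: median 13.1 kcal/mol; eight in ten from 11.6 kcal/mol to 16.1 kcal/mol. The card checks itself: one member is left out and estimated by the median of the rest, and so each in turn; the mean miss is 1.6 kcal/mol, and for 73% of the members the estimate comes within two kcal/mol. Without this reaction in the count the card's median, its estimate, is 13.0 kcal/mol. 16.9 kcal/mol is the barrier from this reaction's own calculation. Held against the range that eight in ten of the card's barriers fill, this barrier lies over its upper end. At 3.9 kcal/mol too low, the estimate's miss is larger than the card's mean error of 1.6 kcal/mol. At the saddle point, C9-H7 spans 1.38 Å to 1.49 Å over the card's middle eight tenths, is estimated at 1.44 Å and calculated at 1.37 Å; C6-S3 spans 2.36 Å to 2.46 Å over the card's middle eight tenths, is estimated at 2.39 Å and calculated at 2.46 Å; O7-H7 spans 1.13 Å to 1.21 Å over the card's middle eight tenths, is estimated at 1.17 Å and calculated at 1.22 Å.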